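Question: how does the ring closure between `O=[C:1]=[CH2:2]` and `CO[C:3](OC)=[CH2:8]` to give `CO[C:3]1(OC)[C:1](=O)[CH2:2][CH2:8]1` run along its path, where does the transition state lie, and how high is the barrier?

Start with the groups as drawn. C1 is the middle carbon of the first partner: it carries a doubly bonded oxygen on one side and the methylene end C2 on the other. In the second partner C3 bears two methoxy groups and is doubly bonded to the methylene end C8. In the product these four carbons make up a four-membered ring, with the carbonyl carbon next to the carbon that holds both methoxy groups. Two bonds form, C2-C8 and C1-C3. C2-C1 drops to a single bond, and C3-C8 drops to a single bond as well.

From the structures alone, the forecaster reasoned that C1 and C3 are the electrophilic carbons of their partners, while it thought of C2 and C8 as the nucleophilic ends. It reasoned that the pairing asked for joins like with like, so that the polar help of the other pairing would be missing. The barrier was therefore expected to be raised, yet still within reach. The forecaster argued that the bond at the middle carbon C1 would change before the one between the methylene ends. It pictured ring closure at C2-C8 as a second stage that would come after the saddle point. One bond would then be advanced there and the other not, so the forecaster judged that the transition state would be central in overall progress.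

Now the conventions for the computed path: the level is B3LYP-D3(BJ)/def2-SVP in the gas phase and the energies are given in electronic energy, unless something else is named; a barrier is counted from the complex of the two partners, and bond orders are Wiberg bond orders in the IAO basis.

The place to look at is the top of the profile, and there the two new contacts between the partners: at 49% of the stretch of the path in which the bonds change the electronic energy at B3LYP-D3(BJ)/def2-SVP in the gas phase is 39.3 kcal/mol above the complex of the two partners, with C2-C8 at 2.40 Å (bond order 0.38), C1-C3 at 1.75 Å (0.59). On its position, the blind forecast that the transition state would be central holds: judged by how far the bond changes have come, the transition state is central. At the transition state, C2-C8 is less advanced than C1-C3. Each new bond has its own midpoint on the path: C1-C3 reaches half of its change at 41% of the stretch of the path in which the bonds change, and C2-C8 reaches half of its change at 55% of that stretch. As for the sequence, the blind forecast that C1-C3 would change before C2-C8 along the path has the numbers leaning in its favour: they put C1-C3 ahead, though not by enough on every measure for a firm call.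

Next, look at the same two bonds close to the product end of the stretch, where the ring is being completed: at 97% of the stretch of the path in which the bonds change the electronic energy at B3LYP-D3(BJ)/def2-SVP in the gas phase is 7.9 kcal/mol above the complex of the two partners, with C2-C8 at 1.83 Å (bond order 0.88), C1-C3 at 1.55 Å (0.87). Regarding the shape of the path, the blind forecast that the path would run in two stages does not hold: the path runs in one stage.

That leaves the height of the climb. The calculation gives a barrier of 39.3 kcal/mol in electronic energy above the complex of the two partners at B3LYP-D3(BJ)/def2-SVP in the gas phase. A single-point energy on the same geometries yields a barrier of 42.6 kcal/mol in electronic energy above the complex of the two partners at ωB97M-V/def2-TZVP//B3LYP-D3(BJ)/def2-SVP in the gas phase. The blind forecast of 24.0 kcal/mol for the barrier in electronic energy above the complex of the two partners at B3LYP-D3(BJ)/def2-SVP in the gas phase lies 15.3 kcal/mol under the calculated value.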